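Bonds to make and break, for my own notes: `FC(F)(F)[C:7]1=[C:5](C(F)(F)F)[C@@:1]2(C3CC3)O[C@@H:9]1[CH:3]=[CH:6]2>>FC(F)(F)[C:7]#[C:5]C(F)(F)F.C1CC1[c:1]1o[cH:9][cH:3][cH:6]1` has C1-C5 and C9-C7 to break, and no pair of separate atoms to join. As drawn, from left to right, this step is a retro-Diels-Alder loss of an alkyne from a 7-oxanorbornadiene to a furan.

Reactant first. `FC(F)(F)[C:7]1=[C:5](C(F)(F)F)[C@:1]2(C3CC3)[CH:6]=[CH:3][C@H:9]1O2` is a bicycle: a six-membered carbon ring running C1, C5, C7, C9, C3, C6, with the ring oxygen bridging C1 and C9. Read through the oxygen, there are two five-membered rings sharing it, one holding C5 and C7, the other holding C3 and C6. Substituents, worth writing down carefully: C1 carries the cyclopropyl group, and C9 carries a hydrogen. C5 and C7 share a double bond, and each carries a trifluoromethyl group. C3 and C6 share the other double bond, and each carries a hydrogen. The oxygen keeps both of its bonds, to C1 and to C9, through the whole step, and the cyclopropyl ring stays intact on C1.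

Now the changes. C1-C5 breaks and C9-C7 breaks, which releases C5 and C7 from the bicycle as one unit. C7-C5 rises to a triple bond, giving the alkyne `FC(F)(F)C#CC(F)(F)F`, with a trifluoromethyl group still on each alkyne carbon. In the other fragment, C6-C3 drops to a single bond, C1-C6 rises to a double bond and C3-C9 rises to a double bond. That fragment is `[cH:3]1[cH:9]o[c:1](C2CC2)[cH:6]1`, a five-membered ring of oxygen and four carbons, with the cyclopropyl group on C1 and a hydrogen on each of the other three ring carbons.

Counted from the reactant at its lowest located minimum: electronic energies, gas phase, geometries from B3LYP-D3(BJ)/def2-SVP throughout.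

At M06-2X/def2-TZVP this step's barrier is 33.0 kcal/mol, at ωB97M-V/def2-TZVP 37.3 kcal/mol: a move by +4.3 kcal/mol.

That move has a median of +3.8 kcal/mol in its class (153 steps computed alike) and runs from +3.4 kcal/mol to +4.3 kcal/mol in eight of ten: this step lies at the upper edge of that span.

A next step of this class computed alike: its barrier at M06-2X/def2-TZVP plus the class's median, give or take 0.5 kcal/mol, is what to expect at ωB97M-V/def2-TZVP: it held in eight of ten or more of these steps.

Tried on this step: 36.8 kcal/mol expected, 37.3 kcal/mol found at ωB97M-V/def2-TZVP: off by 0.5 kcal/mol, inside the allowance.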